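`C[N+:8](=[CH2:1])[C-:6](C(F)(F)F)[C:2](C1OCCO1)=[O:9]`

Study notes, one ring closure. On the left, N8 carries a methyl group, is double-bonded to the methylene end C1 and bears a formal plus charge. Its third neighbour, C6, bears a formal minus charge and the trifluoromethyl group. C6 is joined to the carbonyl carbon C2, which also carries the dioxolane ring and is double-bonded to O9. So the chain runs C1, N8, C6, C2, O9, with the methylene end at one terminus and the carbonyl oxygen at the other.

The whole step as drawn: `C[N+:8](=[CH2:1])[C-:6](C(F)(F)F)[C:2](C1OCCO1)=[O:9]>>C[N:8]1[CH2:1][O:9][C:2](C2OCCO2)=[C:6]1C(F)(F)F`.

As drawn, from left to right, this step is a ring closure of an acyl azomethine ylide to a 4-oxazoline.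

C1-O9 forms. N8-C1 drops to a single bond, C2-O9 drops to a single bond, and C6-C2 rises to a double bond. The drawn product carries no formal charges, and its new ring has five members.

Open questions for this saddle point: how high is the barrier, how does that number move when the level of theory changes, and where does it go once a continuum solvent is added?

One convention for these notes: what follows is electronic energy at ωB97M-V/def2-TZVP on geometries from B3LYP-D3(BJ)/def2-SVP in the gas phase, with each barrier counted from the reactant at its lowest located minimum, wherever nothing else is named.

In the calculation, the closure faces a barrier of 1.7 kcal/mol in electronic energy above the reactant at its lowest located minimum at ωB97M-V/def2-TZVP//B3LYP-D3(BJ)/def2-SVP in the gas phase.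

Next question, the level of theory. On the geometries optimised at B3LYP-D3(BJ)/def2-SVP, the saddle point's and those of the minima on both sides, the barrier in electronic energy above the reactant at its lowest located minimum in the gas phase comes to 3.9 kcal/mol at B3LYP-D3(BJ)/def2-SVP, 3.1 kcal/mol at B3LYP/6-31G(d), 4.9 kcal/mol at M06-2X/6-31G(d), 2.7 kcal/mol at PBE0-D3(BJ)/def2-SVP and 1.7 kcal/mol at ωB97M-V/def2-TZVP.

Three comparisons against the level that produced the geometries go down here. First, in electronic energy in the gas phase, the change from B3LYP-D3(BJ)/def2-SVP to B3LYP/6-31G(d)//B3LYP-D3(BJ)/def2-SVP moves the barrier, counted from the reactant at its lowest located minimum, by 0.8 kcal/mol: the two values count as about the same. Then, in electronic energy in the gas phase, the change from B3LYP-D3(BJ)/def2-SVP to M06-2X/6-31G(d)//B3LYP-D3(BJ)/def2-SVP moves the barrier, counted from the reactant at its lowest located minimum, by 1.0 kcal/mol: the two values count as about the same. Finally, in electronic energy in the gas phase, the change from B3LYP-D3(BJ)/def2-SVP to PBE0-D3(BJ)/def2-SVP//B3LYP-D3(BJ)/def2-SVP lowers the barrier, counted from the reactant at its lowest located minimum, by 1.2 kcal/mol.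

Now the continuum solvents, two models for each of two solvents. Going from the gas phase to a conductor-like polarizable continuum model of acetonitrile at B3LYP-D3(BJ)/def2-SVP, in electronic energy, raises the barrier, counted from the reactant at its lowest located minimum, by 1.4 kcal/mol. For the second model of that solvent, going from the gas phase to the SMD (solvation model based on density) continuum model of acetonitrile at B3LYP-D3(BJ)/def2-SVP, in electronic energy, moves the barrier, counted from the reactant at its lowest located minimum, by 0.7 kcal/mol: the two values count as about the same. Switching solvent, going from the gas phase to a conductor-like polarizable continuum model of toluene at B3LYP-D3(BJ)/def2-SVP, in electronic energy, moves the barrier, counted from the reactant at its lowest located minimum, by 0.7 kcal/mol: the two values count as about the same. And with the second model of that solvent, going from the gas phase to the SMD (solvation model based on density) continuum model of toluene at B3LYP-D3(BJ)/def2-SVP, in electronic energy, moves the barrier, counted from the reactant at its lowest located minimum, by 0.2 kcal/mol: the two values count as about the same.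

Where does the step lead? The closure shows a -9.5 kcal/mol reaction energy in electronic energy between the minima at the two ends of the path at B3LYP-D3(BJ)/def2-SVP in the gas phase. The same step has a -16.2 kcal/mol reaction energy in electronic energy between the minima at the two ends of the path at ωB97M-V/def2-TZVP//B3LYP-D3(BJ)/def2-SVP in the gas phase.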